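Both reactions add a nitrile sulfide across the carbon-carbon double bond of acrylamide, `[CH2:2]=[CH:1]C(N)=O`, and both close a five-membered ring, as in `COC(=O)C[C:8]1=[N:9][S:7][C@H:1](C(N)=O)[CH2:2]1`. On the alkene, C1 carries the amide group and C2 is the unsubstituted methylene end. On the dipole, S7 stands at one terminus and C8 at the other, with N9 between them. C8 carries the one group that differs: (methoxycarbonyl)methyl in `COC(=O)C[C:8]#[N+:9][S-:7]`, 2-fluorophenyl in `Fc1ccccc1[C:8]#[N+:9][S-:7]`. The change sits directly on an atom that gains a bond: C8-C2 forms there, and S7-C1 forms at the other end of the dipole.

The forecaster reasoned that the 2-fluorophenyl ring would conjugate with the dipole and stabilise it. Bending the dipole on the way to the transition state was expected to give up part of that conjugation. The ortho fluorine should also slightly weaken the donor character of the dipole. The saturated carbon of the (methoxycarbonyl)methyl group should have no such conjugation to lose, and the ester one carbon away should exert only a mild inductive pull. The forecaster concluded that the (methoxycarbonyl)methyl member would have the lower barrier. The forecaster judged that conjugation across the dipole would be weak and that the ortho fluorine would be a small factor, and it inferred a gap of matching size.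

For the energies below, barriers are counted from the separated molecules; unless something else is named they are given in electronic energy, in the gas phase, at ωB97M-V/def2-TZVP//B3LYP-D3(BJ)/def2-SVP. The blind forecast that the (methoxycarbonyl)methyl member would have the lower barrier holds: the barrier in electronic energy above the separated molecules at ωB97M-V/def2-TZVP//B3LYP-D3(BJ)/def2-SVP in the gas phase for the 2-fluorophenyl member, 5.8 kcal/mol, is higher than that for the (methoxycarbonyl)methyl member, 4.1 kcal/mol. On the size of the difference, the blind forecast of 1.5 kcal/mol for the gap by which the (methoxycarbonyl)methyl member would lie below the other, both barriers taken in electronic energy above the separated molecules at ωB97M-V/def2-TZVP//B3LYP-D3(BJ)/def2-SVP in the gas phase, came out 0.2 kcal/mol too small, which counts as a hit. From one member to the other, the barrier in electronic energy above the separated molecules at ωB97M-V/def2-TZVP//B3LYP-D3(BJ)/def2-SVP in the gas phase of the (methoxycarbonyl)methyl member lies 1.7 kcal/mol below that of the 2-fluorophenyl member.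

The varied group stands on C8, and the bond forming at that atom is C8-C2. The optimised structures have C8-C2 measuring 2.19 Å at the transition state of the (methoxycarbonyl)methyl member and C8-C2 measuring 2.22 Å at the transition state of the 2-fluorophenyl member. At the other end of the dipole, S7-C1 at the transition state of the 2-fluorophenyl member, 2.80 Å, is shorter than that bond at the transition state of the (methoxycarbonyl)methyl member, 2.84 Å. For the charges, by bond order is meant the Wiberg bond order in the IAO basis, by charge the IAO charge, at B3LYP-D3(BJ)/def2-SVP. S7 is the sulfur terminus of the dipole, and the charge on S7 at the transition state of the (methoxycarbonyl)methyl member, 0.02 e, is more negative than that at the transition state of the 2-fluorophenyl member, 0.06 e. The two members are about the same in the charge on C8, the charge on C2 and the charge on C1, all at the transition state. The transition state is early in both members.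

The step ends in the closed ring, and the reaction energy in electronic energy between the separate, relaxed molecules of the two sides at ωB97M-V/def2-TZVP//B3LYP-D3(BJ)/def2-SVP in the gas phase for the 2-fluorophenyl member, -53.8 kcal/mol, is higher than that for the (methoxycarbonyl)methyl member, -55.2 kcal/mol. A second pair of barriers comes from the method used for the geometries, and the barrier in electronic energy above the separated molecules at B3LYP-D3(BJ)/def2-SVP in the gas phase for the 2-fluorophenyl member, 1.5 kcal/mol, is higher than that for the (methoxycarbonyl)methyl member, -2.5 kcal/mol.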